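The azide `C=CC[N:3]=[N+:8]=[N-:1]` carries an allyl group on N3, while the central N8 and the terminal N1 bear no substituent. In the alkene `C[C:4](C1CCC1)=[CH2:2]` the double bond joins C4 and C2. C4 bears a methyl group and a cyclobutyl group, the latter a ring of four carbons, and C2 is a bare methylene end. The two ends of the azide can meet the two ends of the alkene in two orientations, and a five-membered ring closes either way.

One path, named substituted carbon at substituted nitrogen, is drawn as `C=CC[N:3]=[N+:8]=[N-:1].C[C:4](C1CCC1)=[CH2:2]>>C=CC[N:3]1[N:8]=[N:1][CH2:2][C@:4]1(C)C1CCC1`. Here N3-C4 and N1-C2 are the new bonds, and the product `C=CC[N:3]1[N:8]=[N:1][CH2:2][C@:4]1(C)C1CCC1` has the quaternary C4 bonded to N3. The rival path, named substituted carbon at terminal nitrogen, is drawn as `C=CC[N:3]=[N+:8]=[N-:1].C[C:4](C1CCC1)=[CH2:2]>>C=CC[N:3]1[N:8]=[N:1][C@@:4](C)(C2CCC2)[CH2:2]1`. There N3-C2 and N1-C4 are the new bonds, and the product `C=CC[N:3]1[CH2:2][C@:4](C)(C2CCC2)[N:1]=[N:8]1` has C4 bonded to N1 and the methylene C2 bonded to N3. In both products the ring holds N3, N8, N1, C2 and C4, and the allyl group stays on N3. As drawn, N3-N8 drops to a single bond on either path, and C4-C2 drops to a single bond as well.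

Which orientation should come with the lower barrier? From the structures one would expect the filled frontier orbital of the alkene to be concentrated on C2. The empty frontier orbital of the azide should be concentrated on N1. The forecaster reasoned that the best orbital match would pair N1 with C2 and N3 with C4. The opposite orientation should keep the methyl and cyclobutyl groups away from the allyl chain on N3. The forecaster judged that the penalty on the orbital-matched path would be moderate rather than decisive. The forecaster expected that orbital control would carry the day and that the substituted carbon at substituted nitrogen path would have the lower barrier.

Here the level is ωB97M-V/def2-TZVP//B3LYP-D3(BJ)/def2-SVP in the gas phase, energies are told in electronic energy and a barrier is measured from the separated molecules, save where something else is named. The blind forecast that the substituted carbon at substituted nitrogen path would have the lower barrier does not hold: the barrier in electronic energy above the separated molecules at ωB97M-V/def2-TZVP//B3LYP-D3(BJ)/def2-SVP in the gas phase on the substituted carbon at terminal nitrogen path, 21.5 kcal/mol, and that on the substituted carbon at substituted nitrogen path, 20.5 kcal/mol, are about the same.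

How far has each path come at its transition state? The bond orders are of Wiberg's kind, in the IAO basis, at B3LYP-D3(BJ)/def2-SVP. At each transition state the reacting atoms form a ring of five atoms. Take the substituted carbon at substituted nitrogen path: N3-C4 has covered 29% of the way to its product bond order at the transition state of the substituted carbon at substituted nitrogen path, and N1-C2 has covered 39% of the way to its product bond order. The rival path, with its own pair of new bonds, comes next: N3-C2 has covered 33% of the way to its product bond order at the transition state of the substituted carbon at terminal nitrogen path, and N1-C4 has covered 34% of the way to its product bond order.

Set side by side, the two barriers leave a gap: the barrier in electronic energy above the separated molecules at ωB97M-V/def2-TZVP//B3LYP-D3(BJ)/def2-SVP in the gas phase of the substituted carbon at substituted nitrogen path and that of the substituted carbon at terminal nitrogen path lie 1.0 kcal/mol apart, which counts as about the same. The substituted carbon at substituted nitrogen path and the substituted carbon at terminal nitrogen path lie too close to name a winner.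

The transition states themselves can be compared on three counts. On their place along the reaction coordinate, the transition state is early in both paths. For the forming bonds taken as a pair, the mean share of their change in bond order that the two forming bonds have made at the transition state of the substituted carbon at terminal nitrogen path, 34%, and that at the transition state of the substituted carbon at substituted nitrogen path, 34%, are about the same. How evenly do the two new bonds grow on each path? The synchronicity at the transition state of the substituted carbon at substituted nitrogen path, 0.86, is smaller than that at the transition state of the substituted carbon at terminal nitrogen path, 0.98.

Now the two products. The reaction energy in electronic energy between the separate, relaxed molecules of the two sides at ωB97M-V/def2-TZVP//B3LYP-D3(BJ)/def2-SVP in the gas phase on the substituted carbon at terminal nitrogen path, -33.5 kcal/mol, is lower than that on the substituted carbon at substituted nitrogen path, -31.6 kcal/mol. For comparison, the barrier in electronic energy above the separated molecules at B3LYP-D3(BJ)/def2-SVP in the gas phase on the substituted carbon at substituted nitrogen path, 13.1 kcal/mol, is lower than that on the substituted carbon at terminal nitrogen path, 14.3 kcal/mol.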